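On the left of `CC[N+:9](=[CH2:4])[O-:5].CCC/[CH:3]=[CH:1]\C>>CCC[C@@H:3]1[O:5][N:9](CC)[CH2:4][C@@H:1]1C`, N9 carries an ethyl group and a formal positive charge, O5 carries the formal negative charge, and C4 is a methylene end. In the alkene partner, C3 bears a propyl group and C1 a methyl group. On the right stands a ring of five atoms: C3, O5, N9, C4 and C1. C4-C1 and O5-C3 are the new bonds, while C4-N9 and C1-C3 each drop to a single bond.

The step drawn here, read from left to right, is a 1,3-dipolar cycloaddition of a nitrone to an alkene.

How high is the barrier of this step, and what becomes of that number when the kind of energy or the level of theory changes while the geometries stay as they are? What follows is electronic energy at ωB97M-V/def2-TZVP on geometries from B3LYP-D3(BJ)/def2-SVP in the gas phase, with each barrier counted from the separated molecules, wherever nothing else is named. On that footing, the calculation arrives at a 14.9 kcal/mol barrier at ωB97M-V/def2-TZVP//B3LYP-D3(BJ)/def2-SVP in the gas phase, in electronic energy, above the separated molecules.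

The first move away from bare electronic energy is the zero-point correction, which brings a 16.2 kcal/mol barrier at ωB97M-V/def2-TZVP//B3LYP-D3(BJ)/def2-SVP in the gas phase, in electronic energy with zero-point energy, above the separated molecules. Enthalpy comes next, with a 15.6 kcal/mol barrier at ωB97M-V/def2-TZVP//B3LYP-D3(BJ)/def2-SVP in the gas phase, in enthalpy, above the separated molecules. Free energy then gives a 29.5 kcal/mol barrier at ωB97M-V/def2-TZVP//B3LYP-D3(BJ)/def2-SVP in the gas phase, in free energy (harmonic, 1 atm), above the separated molecules, and the low-mode treatment gives a 29.7 kcal/mol barrier at ωB97M-V/def2-TZVP//B3LYP-D3(BJ)/def2-SVP in the gas phase, in free energy (low modes after Grimme, 1 atm), above the separated molecules.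

The same passage can be followed at the level that supplied the geometries. The barrier, counted from the separated molecules, rises by 1.3 kcal/mol when electronic energy with zero-point energy takes the place of electronic energy at B3LYP-D3(BJ)/def2-SVP in the gas phase, and the barrier, counted from the separated molecules, moves by 0.7 kcal/mol when enthalpy takes the place of electronic energy at B3LYP-D3(BJ)/def2-SVP in the gas phase: the two values count as about the same. For free energy, the barrier, counted from the separated molecules, rises by 14.6 kcal/mol when free energy (harmonic, 1 atm) takes the place of electronic energy at B3LYP-D3(BJ)/def2-SVP in the gas phase, and with the low-mode treatment, the barrier, counted from the separated molecules, rises by 14.8 kcal/mol when free energy (low modes after Grimme, 1 atm) takes the place of electronic energy at B3LYP-D3(BJ)/def2-SVP in the gas phase.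

The standard state is the reference to which a free energy is tied: for dissolved species a fixed concentration of each, for gases a fixed pressure.

With the concentration as reference, the harmonic treatment gives a 27.6 kcal/mol barrier at ωB97M-V/def2-TZVP//B3LYP-D3(BJ)/def2-SVP in the gas phase, in free energy (harmonic, 1 M), above the separated molecules. The low-mode treatment gives a 27.8 kcal/mol barrier at ωB97M-V/def2-TZVP//B3LYP-D3(BJ)/def2-SVP in the gas phase, in free energy (low modes after Grimme, 1 M), above the separated molecules. At the level of the geometries, the barrier, counted from the separated molecules, rises by 12.7 kcal/mol when free energy (harmonic, 1 M) takes the place of electronic energy at B3LYP-D3(BJ)/def2-SVP in the gas phase, and the barrier, counted from the separated molecules, rises by 12.9 kcal/mol when free energy (low modes after Grimme, 1 M) takes the place of electronic energy at B3LYP-D3(BJ)/def2-SVP in the gas phase.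

Now the geometries stay and the level of theory changes. With the saddle point and the minima on both sides kept as optimised at B3LYP-D3(BJ)/def2-SVP, the barrier in electronic energy above the separated molecules in the gas phase comes to 9.0 kcal/mol at B3LYP-D3(BJ)/def2-SVP, 16.7 kcal/mol at B3LYP/6-31G(d), 8.8 kcal/mol at B3LYP-D3(BJ)/6-31G(d), 11.4 kcal/mol at ωB97X-D/def2-SVP and 14.9 kcal/mol at ωB97M-V/def2-TZVP. Three of these levels can also be set against the one that supplied the geometries. Going from B3LYP-D3(BJ)/def2-SVP to B3LYP/6-31G(d)//B3LYP-D3(BJ)/def2-SVP, in electronic energy in the gas phase, raises the barrier, counted from the separated molecules, by 7.7 kcal/mol. Then going from B3LYP-D3(BJ)/def2-SVP to B3LYP-D3(BJ)/6-31G(d)//B3LYP-D3(BJ)/def2-SVP, in electronic energy in the gas phase, moves the barrier, counted from the separated molecules, by 0.2 kcal/mol: the two values count as about the same. Subsequently, going from B3LYP-D3(BJ)/def2-SVP to ωB97X-D/def2-SVP//B3LYP-D3(BJ)/def2-SVP, in electronic energy in the gas phase, raises the barrier, counted from the separated molecules, by 2.4 kcal/mol.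

The step shows a reaction energy of -23.1 kcal/mol at B3LYP-D3(BJ)/def2-SVP in the gas phase, in electronic energy, between the minima at the two ends of the path. It also shows a reaction energy of -28.4 kcal/mol at ωB97M-V/def2-TZVP//B3LYP-D3(BJ)/def2-SVP in the gas phase, in electronic energy, between the minima at the two ends of the path. This step's numbers are for its endo transition state.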